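Notes for later, on a single step. What the forecaster could see: the two structures, the bonds that change, the level, the medium and the question asked. What it could not see: any number from the calculation.

The step as drawn: `C/[CH:7]=[CH:6]/[CH2:8][O:2]/[CH:5]=[CH:1]\c1cc(F)cc(F)c1>>C[C@H:7]([CH:6]=[CH2:8])[C@@H:1](c1cc(F)cc(F)c1)[CH:5]=[O:2]`. As drawn, from left to right, this step is a Claisen-type [3,3]-sigmatropic rearrangement of an allyl vinyl or allyl aryl ether, sulfide or amine.

Reading the labels: O2 sits between C8 and C5. C5 is double-bonded to C1, and C1 carries the difluorophenyl group. C8 is a methylene joined to C6, C6 is double-bonded to C7, and C7 carries the methyl group. So the chain runs C1, C5, O2, C8, C6, C7, six atoms, and joining its two ends gives a ring of six. O2-C8 breaks and C1-C7 forms. C5-O2 rises to a double bond, C8-C6 rises to a double bond, and C1-C5 and C6-C7 each drop to a single bond. The drawn product is an aldehyde with a vinyl group on C7, and C1 and C7 are both stereocentres.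

From these structures the forecaster reasoned that the aryl group on C1 would stabilize the reactant through conjugation and would also stabilize the transition state. It reasoned that the methyl group on C7 would add a little to the barrier. The forecaster argued that the ether oxygen would make the breaking bond weak. That bond should be stretched at the transition state, and the new carbon-carbon bond should still be long. The forecaster guessed one figure for the barrier and one length for each of the two bonds. It expected bond forming and bond breaking to be developed to a like degree, so the transition state should be central.

Now the calculation, and the height of the climb. Unless something else is named, an energy here is an electronic energy at ωB97M-V/def2-TZVP on geometries from B3LYP-D3(BJ)/def2-SVP in the gas phase and a barrier is counted from the reactant at its lowest located minimum. On these terms the calculation gives a barrier that comes to 30.3 kcal/mol above the reactant at its lowest located minimum, in electronic energy at ωB97M-V/def2-TZVP//B3LYP-D3(BJ)/def2-SVP in the gas phase. The blind forecast of 27.5 kcal/mol for the barrier in electronic energy above the reactant at its lowest located minimum at ωB97M-V/def2-TZVP//B3LYP-D3(BJ)/def2-SVP in the gas phase came out 2.8 kcal/mol too low. Across the whole step there is a reaction energy that comes to -12.4 kcal/mol between the reactant and the product, each at its lowest located minimum, in electronic energy at ωB97M-V/def2-TZVP//B3LYP-D3(BJ)/def2-SVP in the gas phase.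

Next the geometry, bond by bond. Take the carbon-oxygen bond: the path opens with O2-C8 at 1.43 Å at the reactant end of the path. The optimised saddle point has O2-C8 at 2.07 Å at the transition state. The forecast of 2.02 Å for O2-C8 came out 0.05 Å too short, which counts as a hit. Then the carbon-carbon bond: the same structure has C1-C7 at 2.52 Å. The forecast of 2.20 Å for C1-C7 came out 0.32 Å too short. Toward the other end, the path closes with C1-C7 at 1.57 Å at the product end of the path.

How far has each bond come? Charges are IAO charges and bond orders are Wiberg bond orders in the IAO basis, at B3LYP-D3(BJ)/def2-SVP. The saddle point carries an O2-C8 bond order of 0.32 at the transition state and a C1-C7 bond order of 0.24. In the vinyl part stand a C5-O2 bond order of 1.46 and a C1-C5 bond order of 1.41. In the allyl part stand a C8-C6 bond order of 1.46 and a C6-C7 bond order of 1.48. As for progress, O2-C8 has made 65% of its change in bond order, and C1-C7 has made 25% of its change in bond order. So bond forming and bond breaking are less evenly developed than the forecaster expected, with breaking ahead. The two forming and breaking bonds have made 45% of their change in bond order on average.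

The remaining question is the look of the transition state. At the transition state, O2-C8 is further along than C1-C7. The path runs in one stage. The blind forecast that the transition state would be central holds: this is a central transition state.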